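At the reactant end of the path every bond is still as drawn. The step as a whole is `CC(C)/[CH:3]=[N+:4](/C)[CH2-:9].c1coc([C:2]#[CH:8])n1>>CC(C)[C@@H:3]1[N:4](C)[CH2:9][C:2](c2ncco2)=[CH:8]1`. The step drawn here, read from left to right, is a 1,3-dipolar cycloaddition of an azomethine ylide to an alkyne.

The azomethine ylide is `[CH2-:9]/[N+:4](C)=[CH:3]\C(C)C`. Its central atom N4 carries a formal positive charge and a methyl group. N4 is joined by a double bond to C3, which bears a hydrogen and an isopropyl group, and by a single bond to C9, a methylene end with a formal negative charge. The alkyne is `[CH:8]#[C:2]c1ncco1`. Its triple bond C8-C2 has a hydrogen on C8, and C2 carries an oxazole ring through the ring carbon that lies between the oxygen and the nitrogen.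

Comparing the two sides of the drawing, two bonds form: C3-C8 and C9-C2. The drawn product has a ring of five atoms, running C3, N4, C9, C2, C8 and back to C3. In that ring C3-N4 is a single bond and C8-C2 a double bond. C2 still carries the oxazole ring, and C8 still carries its hydrogen. C9 is now a ring methylene between N4 and C2, and C3 is a stereocentre bearing the isopropyl group. N4 keeps its methyl group, and the formal charges on N4 and C9 are gone.

For the energies below, the setting, unless another is named: electronic energy, B3LYP-D3(BJ)/def2-SVP, the gas phase, with a barrier measured from the complex of the two partners. For the bonds, by bond order is meant the Wiberg bond order in the IAO basis, by charge the IAO charge.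

How far apart do the atoms of C3-C8 and C9-C2 stand near the start of the stretch in which these bonds change? At 2% of the stretch of the path in which the bonds change, the electronic energy at B3LYP-D3(BJ)/def2-SVP in the gas phase is 1.3 kcal/mol above the complex of the two partners, with C3-C8 at 2.70 Å (bond order 0.10), C9-C2 at 2.89 Å (0.06).

Where on that stretch does the transition state lie? The transition state lies at 20% of the stretch of the path in which the bonds change.

How high does the transition state stand? The calculation finds a barrier that comes to 2.2 kcal/mol in electronic energy above the complex of the two partners at B3LYP-D3(BJ)/def2-SVP in the gas phase. Beside it stands a barrier that comes to 2.9 kcal/mol in electronic energy above the complex of the two partners at ωB97M-V/def2-TZVP//B3LYP-D3(BJ)/def2-SVP in the gas phase.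

How much of their change in bond order have the two forming bonds made at the transition state? The two forming bonds have made 15% of their change in bond order at the transition state, on average: by that measure (under 40% early, over 60% late) it is early; where it lies on the way, in per cent of the stretch, is another measure. The path runs in one stage.

What lengths and bond orders do C3-C8 and C9-C2 show at the close of the stretch? At 100% of the stretch of the path in which the bonds change, the electronic energy at B3LYP-D3(BJ)/def2-SVP in the gas phase is 61.1 kcal/mol below the complex of the two partners, with C3-C8 at 1.55 Å (bond order 0.98), C9-C2 at 1.54 Å (0.95). The path goes on beyond the point at 100% of that stretch: the energy there is still 19.9 kcal/mol above the minimum at the product end of the path. The whole step has a reaction energy that comes to -81.0 kcal/mol in electronic energy between the minima at the two ends of the path at B3LYP-D3(BJ)/def2-SVP in the gas phase.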